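Question: the diene `CS(=O)(=O)[C:8]([CH:3]=[CH2:7])=[CH2:2]` and the dienophile `O=C1OC(=O)[CH:4]=[CH:6]1` can join by an endo path or by an exo path; how high is the barrier on each, and how do their two transition states compare?

Both paths share their starting structures and their bond changes. The diene carries the methylsulfonyl group on C8. C8 also bears the methylene end C2 and a vinyl group made of C3 and C7, with C7 as its methylene end. The dienophile is a five-membered anhydride ring, and its ring double bond joins C4 and C6. Two bonds form on either path: C7-C6 and C2-C4. C3-C8 rises to a double bond. C7-C3, C8-C2 and C6-C4 each drop to a single bond. The reacting atoms form a ring of six atoms at the transition state of either path. In the product, a six-membered ring of C8, C3, C7, C6, C4 and C2 shares the C4 and C6 edge with the anhydride ring, and the sulfonyl group stays on C8.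

The fork lies in the shape of the transition state. On the endo path, the rest of the dienophile's ring, the ring that holds C6 and C4, points towards the diene's two inner carbons, C3 and C8, and the path ends in `CS(=O)(=O)[C:8]1=[CH:3][CH2:7][C@H:6]2C(=O)OC(=O)[C@H:4]2[CH2:2]1`. On the exo path, that ring points away from C3 and C8, and the path ends in `CS(=O)(=O)[C:8]1=[CH:3][CH2:7][C@@H:6]2C(=O)OC(=O)[C@@H:4]2[CH2:2]1`. The two products as drawn are mirror images, and each path gives both of them.

Several questions are open. How far has each new bond come at each transition state? Where does each transition state stand along its path? How high is each barrier? Do the two products differ in energy?

Take the bonds. By bond order is meant the Wiberg bond order in the IAO basis, at B3LYP-D3(BJ)/def2-SVP. Follow the endo path to its saddle point, where C7-C6 and C2-C4 are both closing. At the endo transition state, C7-C6 and C2-C4 are about equally far along. On the exo path the question goes to the same pair of bonds, and C2-C4 and C7-C6 are about equally far along at the exo transition state. Where do the saddle points stand along the reaction coordinate? In the calculation, the transition state is early in both paths.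

Now the heights. Read every energy as electronic energy at ωB97M-V/def2-TZVP on geometries from B3LYP-D3(BJ)/def2-SVP in the gas phase unless the sentence names something else, and every barrier as measured from the separated molecules. Side by side, going from the endo path to the exo path raises the barrier in electronic energy above the separated molecules at ωB97M-V/def2-TZVP//B3LYP-D3(BJ)/def2-SVP in the gas phase by 1.4 kcal/mol, from 11.5 kcal/mol to 12.9 kcal/mol. On these two barriers, the endo path is favoured over the exo path, of the paths computed.

Do the products differ in energy? The reaction energy in electronic energy between the separate, relaxed molecules of the two sides at ωB97M-V/def2-TZVP//B3LYP-D3(BJ)/def2-SVP in the gas phase on the endo path, -51.6 kcal/mol, and that on the exo path, -51.6 kcal/mol, are about the same.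

Do the transition states differ in how far their bonds have come? The two paths are about the same in the mean share of their change in bond order that the two forming bonds have made, the share of its change in bond order that C7-C6 has made, the share of its change in bond order that C2-C4 has made and the synchronicity, all at the transition state.

One further pair of barriers remains, taken from the energies of the geometry optimisation itself. The barrier in electronic energy above the separated molecules at B3LYP-D3(BJ)/def2-SVP in the gas phase on the endo path, 4.0 kcal/mol, is lower than that on the exo path, 6.1 kcal/mol.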